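Question: what changes at the labelled atoms in `C[C:8]1=[C:4](C)[C@H:6](c2ccco2)[C:7]1=O>>C[C:8](/[C:4](C)=[CH:6]\c1ccco1)=[C:7]=O`, and how high is the barrier of that step?

A methyl group sits on C8 and another on C4, the two ends of the ring double bond. C6 carries one hydrogen and a furan ring, joined through the furan carbon next to the furan oxygen, and C6 is the one stereocentre of the reactant. C7 is the carbonyl carbon, and beyond its oxygen it is bonded to C6 and C8 alone. As drawn, from left to right, this step is an electrocyclic ring opening of a cyclobutenone to a vinylketene.

The ring of the reactant has four carbon atoms, in the order C8, C4, C6, C7, with a double bond between C8 and C4 and single bonds on its other three sides. The bond that breaks is C7-C6, between the carbonyl carbon and the carbon that bears the furan ring. The other three changes lie on bonds already present in the ring. C8-C4 drops to a single bond. C7-C8 rises to a double bond. C4-C6 rises to a double bond.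

What is new in the product is an open chain with two double bonds. C7 now bears its oxygen and a double bond to C8, and C8 bears its methyl group and C4. C6 is now a trigonal carbon, double-bonded to C4, with its hydrogen and the furan ring. As drawn, C8 and the furan ring stand cis across C4-C6.

On geometries from B3LYP-D3(BJ)/def2-SVP throughout: electronic energies in the gas phase, with barriers from the minimum at the reactant end of the path. From B3LYP/def2-SVP to B3LYP-D3(BJ)/def2-SVP this step's barrier goes from 27.7 kcal/mol to 26.7 kcal/mol: by -1.0 kcal/mol. Over 95 steps of the class, computed alike, that change has a median of -0.6 kcal/mol; its middle eight tenths run from -1.0 kcal/mol to -0.3 kcal/mol: this step lies at the lower edge of that span. In eight of ten or more of these steps the class's median, added to the barrier at B3LYP/def2-SVP, gave the barrier at B3LYP-D3(BJ)/def2-SVP to within 0.4 kcal/mol: on a next step of the class computed alike allow for that much. For this step too the sum came within the allowance: 27.1 kcal/mol, 0.4 kcal/mol from its barrier at B3LYP-D3(BJ)/def2-SVP; without the median added the miss is 1.0 kcal/mol; this step is itself among the 95 steps counted.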